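Start with what sits around the atoms that will react. In the furan `Br[c:8]1o[cH:3][cH:4][cH:1]1`, C8 bears the bromine and stands next to the ring oxygen. On the other side of that oxygen stands C3, which bears a hydrogen. In the aldehyde `N#Cc1cccc([CH:2]=[O:9])c1`, C2 carries one hydrogen and the cyano-substituted benzene ring, and it is doubly bonded to O9.

These two molecules can join in two ways, and two new bonds form in each. The ortho way, drawn as `Br[c:8]1o[cH:3][cH:4][cH:1]1.N#Cc1cccc([CH:2]=[O:9])c1>>N#Cc1cccc([C@@H:2]2[C@@:8]3(Br)O[C@H:3]([CH:4]=[CH:1]3)[O:9]2)c1`, forms C8-C2 and C3-O9. Here C2, with its ring, ends up bonded to the carbon that holds the bromine. The meta way, drawn as `Br[c:8]1o[cH:3][cH:4][cH:1]1.N#Cc1cccc([CH:2]=[O:9])c1>>N#Cc1cccc([C@@H:2]2[C@H:3]3O[C@:8](Br)([CH:1]=[CH:4]3)[O:9]2)c1`, forms C3-C2 and C8-O9. Here C8 ends up holding the bromine and two oxygens. In every path C1-C4 rises to a double bond, while C2-O9 drops to a single bond. Each way comes in an endo and an exo form. The four paths are endo ortho, endo meta, exo meta and exo ortho.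

The forecaster reasoned that C2 would be the electrophilic end of the aldehyde. It thought that the bromine would feed electrons to the remote C3 and shield C8. The forecaster expected that bonding C2 to C3 and O9 to C8 would suit both effects and give a stabilized center at C8. It argued that the ortho paths would lose that match and lie higher. The forecaster judged that the cyanophenyl ring would be too large for comfort in the endo arrangement, and exo should lie below endo in each pair. It thought that the choice of furan end would count for more than the endo or exo choice.

Here the level is ωB97M-V/def2-TZVP//B3LYP-D3(BJ)/def2-SVP in the gas phase, energies are told in electronic energy and a barrier is measured from the separated molecules, save where something else is named. The blind forecast that the barriers would rise in the order the exo meta path, the endo meta path, the exo ortho path and the endo ortho path does not hold: in rising order of the barrier in electronic energy above the separated molecules at ωB97M-V/def2-TZVP//B3LYP-D3(BJ)/def2-SVP in the gas phase: the endo ortho path, 21.9 kcal/mol; the endo meta path, 23.3 kcal/mol, and the exo meta path, 23.5 kcal/mol, and the exo ortho path, 23.5 kcal/mol, about the same.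

Now to the transition states. By bond order is meant the Wiberg bond order in the IAO basis, by charge the IAO charge, at B3LYP-D3(BJ)/def2-SVP. In each path the reacting atoms form a ring of six atoms at the transition state.

On the endo ortho path, C8-C2 has covered 59% of the way to its product bond order at the transition state of the endo ortho path, and C3-O9 has covered 48% of the way to its product bond order. That saddle point has C3 with a charge of 0.19 e and C8 with a charge of 0.08 e.

On the endo meta path, C3-C2 has covered 64% of the way to its product bond order at the transition state of the endo meta path, and C8-O9 has covered 41% of the way to its product bond order. Its saddle point has C8 with a charge of 0.23 e and C3 with a charge of 0.03 e.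

Turning to the exo meta path, C3-C2 has covered 64% of the way to its product bond order at the transition state of the exo meta path, and C8-O9 has covered 42% of the way to its product bond order. There the calculation has C8 with a charge of 0.22 e and C3 with a charge of 0.04 e.

On the exo ortho path, C8-C2 has covered 57% of the way to its product bond order at the transition state of the exo ortho path, and C3-O9 has covered 50% of the way to its product bond order. The optimised structure has C3 with a charge of 0.20 e and C8 with a charge of 0.08 e.

Set the endo ortho and endo meta paths side by side. The endo ortho path is favoured over the endo meta path, of the paths computed, and the barrier in electronic energy above the separated molecules at ωB97M-V/def2-TZVP//B3LYP-D3(BJ)/def2-SVP in the gas phase of the endo meta path lies 1.4 kcal/mol above that of the endo ortho path. Beside the endo ortho path stands the exo meta path: the barrier in electronic energy above the separated molecules at ωB97M-V/def2-TZVP//B3LYP-D3(BJ)/def2-SVP in the gas phase of the exo meta path lies 1.6 kcal/mol above that of the endo ortho path. The exo ortho path gets the same check: the barrier in electronic energy above the separated molecules at ωB97M-V/def2-TZVP//B3LYP-D3(BJ)/def2-SVP in the gas phase of the exo ortho path lies 1.6 kcal/mol above that of the endo ortho path. Across the series the calculation spans a range of 1.6 kcal/mol between the lowest and the highest value of the barrier in electronic energy above the separated molecules at ωB97M-V/def2-TZVP//B3LYP-D3(BJ)/def2-SVP in the gas phase in the series.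

As for where the saddle point sits on the path, the transition state is central in all four paths. Within the meta pair, C3-C2 is further along than C8-O9 at the transition state of the exo meta path, and at the transition state of the endo meta path, C8-O9 is less advanced than C3-C2.

Now the reaction energies. The endo ortho path has a reaction energy of 0.0 kcal/mol in electronic energy between the separate, relaxed molecules of the two sides at ωB97M-V/def2-TZVP//B3LYP-D3(BJ)/def2-SVP in the gas phase on the endo ortho path. The endo meta path shows a reaction energy of 1.6 kcal/mol in electronic energy between the separate, relaxed molecules of the two sides at ωB97M-V/def2-TZVP//B3LYP-D3(BJ)/def2-SVP in the gas phase on the endo meta path. The exo meta path comes to a reaction energy of 1.0 kcal/mol in electronic energy between the separate, relaxed molecules of the two sides at ωB97M-V/def2-TZVP//B3LYP-D3(BJ)/def2-SVP in the gas phase on the exo meta path. The exo ortho path has a reaction energy of 0.8 kcal/mol in electronic energy between the separate, relaxed molecules of the two sides at ωB97M-V/def2-TZVP//B3LYP-D3(BJ)/def2-SVP in the gas phase on the exo ortho path.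

One more set of barriers remains. The endo ortho path has a barrier on the endo ortho path of 21.1 kcal/mol in electronic energy above the separated molecules at B3LYP-D3(BJ)/def2-SVP in the gas phase. The endo meta path shows a barrier on the endo meta path of 23.0 kcal/mol in electronic energy above the separated molecules at B3LYP-D3(BJ)/def2-SVP in the gas phase. The exo meta path comes to a barrier on the exo meta path of 23.2 kcal/mol in electronic energy above the separated molecules at B3LYP-D3(BJ)/def2-SVP in the gas phase. The exo ortho path has a barrier on the exo ortho path of 22.6 kcal/mol in electronic energy above the separated molecules at B3LYP-D3(BJ)/def2-SVP in the gas phase.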